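On seeing the structures, the forecaster thought of a conjugated diene whose two end carbons join into a four-membered ring. The forecaster pictured a single cyclic transition state, and it expected the new bond between the termini to be still long there. The forecaster held that a four-membered ring would be costly to make, and that the closure would give up the conjugation of the open chain. The forecaster judged the open diene to be the more stable side, so it expected the saddle point to be shifted toward the ring. The forecaster reasoned that substituents of one kind at both termini would set up no polarization between them. The forecaster argued that the diamino terminus would soften the closing interaction, and it expected the barrier to come out a little below that of an unsubstituted diene. On the distance, the forecaster reasoned that the short backbone would already hold the termini close, and that a saddle point near the ring would shorten the gap further.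

The drawn structures set the frame. The reactant `C[C:3](=[C:7](N)N)/[CH:4]=[CH:1]\O` carries two amino groups on C7, a methyl group on C3 and a hydroxyl group on C1. The chain runs from C7 through C3 and C4 to C1. In the product `C[C:3]1=[CH:4][CH:1](O)[C:7]1(N)N` the bond C7-C1 forms, so a ring of four atoms closes. C7-C3 drops to a single bond, C3-C4 rises to a double bond, and C1-C4 drops to a single bond. No bond breaks.

The geometry of the closing bond comes next. The calculation gives C7-C1 measuring 2.23 Å at the transition state, and the ring then holds C7-C1 measuring 1.59 Å at the product end of the path. To say how far the four bonds have moved, a convention is needed: bond orders are Wiberg bond orders in the IAO basis and charges are IAO charges, at B3LYP-D3(BJ)/def2-SVP. At the saddle point the calculation finds a C7-C1 bond order of 0.42 at the transition state and a C7-C3 bond order of 1.17. The other two bonds of the chain show a C3-C4 bond order of 1.55 and a C1-C4 bond order of 1.31. On this scale, C7-C1 has made 44% of its change in bond order. As for the course of the path, the path has a single stage.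

The charges at the two termini speak to the question of polarization. The calculation starts with C7 with a charge of 0.20 e at the reactant end of the path and C1 with a charge of 0.04 e. At the saddle point it gives C7 with a charge of 0.23 e at the transition state and C1 with a charge of -0.03 e. By these charges C7 is more positive than C1, which goes against the forecaster's guess of no polarization between the termini.

The energies remain, and their convention is stated once: energies are given in electronic energy at ωB97M-V/def2-TZVP//B3LYP-D3(BJ)/def2-SVP in the gas phase, unless something else is named, and a barrier is counted from the minimum at the reactant end of the path. For the closure the calculation gives a barrier of 54.9 kcal/mol in electronic energy above the minimum at the reactant end of the path at ωB97M-V/def2-TZVP//B3LYP-D3(BJ)/def2-SVP in the gas phase. For the whole step it gives a reaction energy of 14.2 kcal/mol in electronic energy between the minima at the two ends of the path at ωB97M-V/def2-TZVP//B3LYP-D3(BJ)/def2-SVP in the gas phase.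

The guesses can now be taken one by one. On the distance between the termini: the blind forecast of 2.12 Å for C7-C1 at the transition state came out 0.11 Å too short, which counts as a hit. On the place of the saddle point along the path: the blind forecast that the transition state would be late does not hold: the saddle point is central. On the height of the climb: the blind forecast of 36.0 kcal/mol for the barrier in electronic energy above the minimum at the reactant end of the path at ωB97M-V/def2-TZVP//B3LYP-D3(BJ)/def2-SVP in the gas phase came out 18.9 kcal/mol too low.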